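`N#C[S@:6]([S:4][CH3:9])=[O:5]>>[CH2:9]=[S:4].N#C[S:6][OH:5]`

`FC(F)(F)[S@:6]([S:4][CH3:9])=[O:5]>>[CH2:9]=[S:4].FC(F)(F)[S:6][OH:5]`

Read from left to right, both reactions drawn here are of one class: each is a syn elimination of a thiosulfinate over five centres, giving a thiocarbonyl compound and a sulfenic acid.

Both reactants share one frame: a methyl carbon, C9, is bound to S4, and S4 is bound to S6, which carries the oxygen O5 by a double bond. H9 is one of the three hydrogens on C9. In both reactions, a new bond H9-O5 forms, H9-C9 breaks and S4-S6 breaks. C9-S4 rises to a double bond and S6-O5 drops to a single bond. The one group that differs stands on S6: the cyano group in the cyano member, the trifluoromethyl group in the trifluoromethyl member. It sits directly on S6, an atom that loses a bond, and is bound to no other reacting atom. Each member gives the same thiocarbonyl product, with C9 and S4 doubly bonded and a methylene end at C9. The second product is a sulfenic acid: S6 keeps its group and O5, and O5 now bears the former H9.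

The level and the medium stay the same throughout: B3LYP-D3(BJ)/def2-SVP, in the gas phase; both kinds of energy are asked on one set of geometries, optimised at B3LYP-D3(BJ)/def2-SVP, with the harmonic frequencies from there; which barrier is the lower is said only for gaps over 1.0 kcal/mol; the zero of both barriers is the reactant at its lowest located minimum; to get the zero-point-corrected energy, the harmonic vibrations' zero-point energy is added to the electronic energy.

In electronic energy the barrier is 15.8 kcal/mol for the cyano member and 17.9 kcal/mol for the trifluoromethyl member; the gap is 2.1 kcal/mol, and the lower barrier is the cyano member's.

The cyano member comes to a barrier of 12.6 kcal/mol in the zero-point-corrected energy, the trifluoromethyl member to one of 14.5 kcal/mol: the cyano member has the lower one, by 1.9 kcal/mol.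

The barriers move by -3.2 kcal/mol for the cyano member and by -3.4 kcal/mol for the trifluoromethyl member between electronic energy and the zero-point-corrected energy; the gap between the two, counted as the trifluoromethyl member's barrier less the cyano member's, changes from +2.1 kcal/mol to +1.9 kcal/mol, by 0.2 kcal/mol.

With 64 pairs of 51 reactions of this class counted, a barrier's move has a median size of 3.5 kcal/mol, a gap's move one of 0.1 kcal/mol, and eight of ten gaps move by no more than 0.2 kcal/mol; counted over the 32 pairs whose gap is called in electronic energy: the same order in the zero-point-corrected energy in 30, the other order in none, too close to call in 2; the count holds this pair too.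

Where a further pair of the class comes in, the gap in electronic energy stands for the gap in the zero-point-corrected energy, give or take 0.2 kcal/mol in eight cases of ten; a single barrier is another matter: its median move, 3.5 kcal/mol, is at least twice the gap's, 0.1 kcal/mol; these numbers leave aside how near the harmonic treatment comes to the truth.

This pair's gap moves by 0.2 kcal/mol, within the 0.2 kcal/mol that eight of ten keep; and the order stands: the lower barrier is the cyano member's in electronic energy and in the zero-point-corrected energy.

How often such an estimate holds was counted on some computed cases of the class; for further cases it may hold less often.

Oxidised sulfur needs a larger basis than def2-SVP. Outside that comparison, on the same geometries, the more reliable ωB97M-V/def2-TZVP gives electronic barriers of 28.7 kcal/mol for the cyano member and 29.4 kcal/mol for the trifluoromethyl member. By those values the two barriers are too close to rank. With zero-point energy, by the same corrections as above, they become 25.5 kcal/mol for the cyano member and 26.0 kcal/mol for the trifluoromethyl member, so there the two barriers are too close to rank.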